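A: Here is the molecule: `c1(S(=O)(C)=O)ccc2N(C(O[C@H](C)[CH2:2][CH:8]3[CH2:5][CH2:4][N:9]([CH2:3][CH2:6]3)[C:7](=[O:1])OC(C)(C)C)=O)CCc2c1`.

B: From the methyl end, a carbon bearing oxygen leads through a carbamate to the nitrogen of an indoline with a methylsulfonyl group.

A: Go on from that same carbon.

B: C2 leads from it to C8, and C8 belongs to the ring C6-C3-N9-C4-C5-C8, whose nitrogen N9 carries a tert-butoxycarbonyl group through C7.

A: That ring is the moving part.

B: No bond forms or breaks: this is a piperidine ring moving out of its chair.

A: What shape does it reach?

B: From the chair the ring goes over to a boat-like form.

A: Which way does the chain on C8 point?

B: C2 on C8 is axial in the starting chair. A chair with an axial group need not be the lower of the ring's two chairs.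

A: What stands behind the numbers?

B: OrbMol v2 (a neural network potential) provided both energies and geometries.

A: The forecaster read N9 as almost flat, its lone pair delocalised into C7 and O1, and judged the ring a little easier to pucker than a plain cyclohexane. The carbamate was expected to ride along without rotating. The forecaster took the starting chair as the less favourable one, and reasoned that leaving it relieved strain early as C2 moved toward a pseudo-equatorial place in the twist-boat. The long side chain was thought to follow passively. The forecaster settled on a barrier a little below the usual carbocyclic value.

B: The zero is the starting minimum, in gas-phase electronic energy. The computation finds a barrier of 6.1 kcal/mol. One starting conformer underlies the barrier.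

A: And the end of the path?

B: The second minimum sits 3.2 kcal/mol above the first. From there the ring faces a return barrier of 2.9 kcal/mol.

A: What reference lies behind those energies?

B: The potential aims to copy ωB97M-V/def2-TZVPD.

A: What does the ring look like along the way?

B: The ring's puckering amplitude reads 0.61 Å at the saddle point, against 0.55 Å in the chair and 0.74 Å in the boat-like form. The tilt about N9-C7, counted from flat, is about 10° at the saddle point.

A: How did the forecast do?

B: For the barrier the guess stood at 9.2 kcal/mol, 3.1 kcal/mol too high. For the end minus the start the forecast came to 3.8 kcal/mol, 0.6 kcal/mol too high.

A: What remains open?

B: Other ways out of this chair, and the other chair, were not computed.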